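Start with what sits where in the reaction as drawn, `Fc1cccc([N:7]=[N+:6]=[N-:3])c1.C[C:2]#[CH:9]>>C[c:2]1[n:7](-c2cccc(F)c2)[n:6][n:3][cH:9]1`. On the azide, N7 carries the ring with the fluorine and N3 is the bare end of the chain, with N6 between them. On the alkyne, C2 carries the methyl group and C9 carries a hydrogen. Which bonds must form? N7-C2 forms and N3-C9 forms, so the methyl group and the aryl ring end up on neighbouring ring atoms.

The step drawn here, read from left to right, is a 1,3-dipolar cycloaddition of an azide to an alkyne.

How high should the climb be? The forecaster reasoned that the azide would have to bend at N6. It reasoned that the alkyne would have to bend its substituents out of line. It thought neither partner was electronically activated. The forecaster expected the methyl group on C2 to help a little. The forecaster judged the fluorine too remote to matter much. You would then ask about the methyl group next to N7. The forecaster concluded that this placement would push the barrier up a little. And how far down should the step lead? The forecaster expected a strong release of energy, because two pi bonds would be traded for two sigma bonds and a delocalized ring would form.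

Before any number, one convention: energies are given in electronic energy at ωB97M-V/def2-TZVP//B3LYP-D3(BJ)/def2-SVP in the gas phase and a barrier is counted from the separated molecules, unless something else is named. So how high is the saddle point? The calculation gives a barrier of 20.3 kcal/mol above the separated molecules, in electronic energy at ωB97M-V/def2-TZVP//B3LYP-D3(BJ)/def2-SVP in the gas phase. The blind forecast of 26.0 kcal/mol for the barrier in electronic energy above the separated molecules at ωB97M-V/def2-TZVP//B3LYP-D3(BJ)/def2-SVP in the gas phase was 5.7 kcal/mol too high.

Now walk through the kinds of energy, starting from that bare electronic value. Next comes a barrier of 21.2 kcal/mol above the separated molecules, in electronic energy with zero-point energy at ωB97M-V/def2-TZVP//B3LYP-D3(BJ)/def2-SVP in the gas phase. One step on, you meet a barrier of 20.6 kcal/mol above the separated molecules, in enthalpy at ωB97M-V/def2-TZVP//B3LYP-D3(BJ)/def2-SVP in the gas phase.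

The free energy of activation is the difference in Gibbs free energy between the saddle point and the separated reactants, at a given temperature and standard state. For this step you get a barrier of 32.1 kcal/mol above the separated molecules, in free energy (harmonic, 1 atm) at ωB97M-V/def2-TZVP//B3LYP-D3(BJ)/def2-SVP in the gas phase. Treating the low modes differently brings a barrier of 32.8 kcal/mol above the separated molecules, in free energy (low modes after Grimme, 1 atm) at ωB97M-V/def2-TZVP//B3LYP-D3(BJ)/def2-SVP in the gas phase. Changing the standard state brings a barrier of 30.2 kcal/mol above the separated molecules, in free energy (harmonic, 1 M) at ωB97M-V/def2-TZVP//B3LYP-D3(BJ)/def2-SVP in the gas phase. With both choices made, you have a barrier of 30.9 kcal/mol above the separated molecules, in free energy (low modes after Grimme, 1 M) at ωB97M-V/def2-TZVP//B3LYP-D3(BJ)/def2-SVP in the gas phase.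

What happens if you keep the structures and change the method? One set of structures, the saddle point and the minima on both sides as optimised at B3LYP-D3(BJ)/def2-SVP, gives a barrier in electronic energy above the separated molecules in the gas phase of 14.2 kcal/mol at B3LYP-D3(BJ)/def2-SVP, 12.2 kcal/mol at B3LYP-D3(BJ)/6-31G(d), 17.5 kcal/mol at B3LYP-D3(BJ)/def2-TZVP, 16.9 kcal/mol at PBE0-D3(BJ)/def2-TZVP and 20.3 kcal/mol at ωB97M-V/def2-TZVP. Take the changes one at a time: in electronic energy in the gas phase, the change from B3LYP-D3(BJ)/def2-SVP to B3LYP-D3(BJ)/6-31G(d)//B3LYP-D3(BJ)/def2-SVP lowers the barrier, counted from the separated molecules, by 2.0 kcal/mol. In electronic energy in the gas phase, the change from B3LYP-D3(BJ)/def2-SVP to B3LYP-D3(BJ)/def2-TZVP//B3LYP-D3(BJ)/def2-SVP raises the barrier, counted from the separated molecules, by 3.3 kcal/mol. In electronic energy in the gas phase, the change from B3LYP-D3(BJ)/def2-SVP to PBE0-D3(BJ)/def2-TZVP//B3LYP-D3(BJ)/def2-SVP raises the barrier, counted from the separated molecules, by 2.7 kcal/mol.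

Where does the step lead? The path ends with a reaction energy of -65.1 kcal/mol between the minima at the two ends of the path, in electronic energy at ωB97M-V/def2-TZVP//B3LYP-D3(BJ)/def2-SVP in the gas phase. It also has a reaction energy of -63.3 kcal/mol between the minima at the two ends of the path, in electronic energy at B3LYP-D3(BJ)/def2-SVP in the gas phase. The computed step shows a reaction energy of -69.9 kcal/mol between the separate, relaxed molecules of the two sides, in electronic energy at ωB97M-V/def2-TZVP//B3LYP-D3(BJ)/def2-SVP in the gas phase. The blind forecast of -54.0 kcal/mol for the reaction energy in electronic energy between the separate, relaxed molecules of the two sides at ωB97M-V/def2-TZVP//B3LYP-D3(BJ)/def2-SVP in the gas phase was 15.9 kcal/mol too high.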